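`CC(C)(C)[C@:6]1([N+:2](=[O:3])[O-:8])CCC[CH2:1]1`

A tert-butyl group and a nitro group share one ring carbon, C6, in the reaction `CC(C)(C)[C@:6]1([N+:2](=[O:3])[O-:8])CCC[CH2:1]1>>CC(C)(C)[C:6]1=[CH:1]CCC1.[N:2](=[O:3])[OH:8]`. As drawn, from left to right, this step is a five-centre loss of nitrous acid from a nitroalkane.

The reactant is a cyclopentane, and its ring holds five carbon atoms joined by single bonds. C6 bears no hydrogen: its four neighbours are the central carbon of the tert-butyl group, the nitrogen N2 and two ring carbons. One of those ring carbons is C1, a methylene group, and H1 is one of its two hydrogens. The other is also a methylene group, but it carries no label in the reaction. Neither it, the remaining ring carbons nor the tert-butyl group has a bond on the list of changes as drawn.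

The nitro group is drawn with a formal plus charge on N2, a double bond from N2 to O3, and a single bond from N2 to O8, with the formal minus charge on O8. The reacting atoms thus span the ring bond C1-C6 and the nitro group attached to it.

Across the arrow, H1 leaves C1 for O8: H1-C1 breaks and H1-O8 forms. C6-N2 breaks in the same step, and this severs the nitro group from the ring. C1-C6 rises to a double bond. N2-O3 is drawn double and N2-O8 single on both sides of the arrow, while the two formal charges of the nitro group are absent from the drawn product.

New in the ring product is the alkene: C6 bears the tert-butyl group and no nitrogen, and C1 bears a single hydrogen. In the nitrous acid, O8 bears the former H1.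

Both barriers count from the reactant at its lowest located minimum, at B3LYP-D3(BJ)/def2-SVP, with geometries and harmonic frequencies of that level, as an ideal gas at 298.15 K and 1 atm; in this class one molecule passes through the saddle point. From electronic to Gibbs free energy a barrier adds three changes: zero-point energy, thermal enthalpy, and entropy times minus the temperature. In electronic energy 36.8 kcal/mol, in free energy 31.7 kcal/mol: this reaction's correction comes to -5.1 kcal/mol. The entropy term alone comes to -0.2 kcal/mol: a single molecule keeps its translation and nearly all its rotation on the way to the saddle point. Four in five of 37 counted reactions of the class show a correction from -5.7 kcal/mol to -4.7 kcal/mol, median -5.2 kcal/mol; here it lies inside that range. For a further reaction of the class: its electronic barrier less 5.2 kcal/mol, margin 0.5 kcal/mol: enough in at least four of five counted reactions. For this reaction the median correction gives 31.6 kcal/mol, the computed barrier 31.7 kcal/mol: a gap of 0.1 kcal/mol, inside the margin.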